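The starting material `O=[C:7]1[CH:1]=[C:8](c2ccccn2)[CH2:4]1` is a four-membered ring that bears a carbonyl group and a pyridyl group. The carbonyl carbon, C7, is joined by a single bond to C4, a methylene carbon. C7 is also bonded to C1, which carries one hydrogen and is double-bonded to C8. The pyridyl group stands on C8, attached through the pyridine carbon next to the nitrogen, and C8 closes the ring through its bond to C4. The pyridyl group is therefore on a direct neighbour of the methylene carbon at one end of the bond that matters here.

The reaction as drawn is `O=[C:7]1[CH:1]=[C:8](c2ccccn2)[CH2:4]1>>O=[C:7]=[CH:1][C:8](c1ccccn1)=[CH2:4]`. The one bond that has to break is C7-C4. In the drawing of `[CH2:4]=[C:8]([CH:1]=[C:7]=O)c1ccccn1`, C7-C1 rises to a double bond, C8-C4 rises to a double bond, and C1-C8 drops to a single bond. The step drawn here, read from left to right, is an electrocyclic ring opening of a cyclobutenone to a vinylketene.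

The drawn structures fix the connectivity at the two ends of the path and say nothing on what lies between. How far has C7-C4 stretched at the saddle point? How much of its bond order remains there, and where do the neighbouring ring bonds stand at that moment? Does charge shift between the two carbons of the breaking bond? How high is the climb, and where does the step end?

Bond orders are Wiberg bond orders in the IAO basis and charges are IAO charges, at B3LYP-D3(BJ)/def2-SVP. The bond to be broken has a C7-C4 distance of 1.56 Å at the reactant end of the path and a C7-C4 distance of 2.09 Å at the transition state. The saddle point has C7-C4 with a bond order of 0.45, and C7-C4 stands at 55% of its change in bond order. Around it stand C7-C1 with a bond order of 1.35, C8-C4 with a bond order of 1.31 and C1-C8 with a bond order of 1.36. As for its place between reactant and product, the saddle point is central. Along the path the bonds change in one stage.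

The carbonyl carbon carries a charge of 0.38 e on C7 at the reactant end of the path and a charge of 0.40 e on C7 at the transition state. The methylene carbon carries a charge of -0.30 e on C4 at the reactant end of the path and a charge of -0.36 e on C4 at the transition state.

That leaves the energies. Unless something else is named, an energy here is a free energy (low modes after Grimme, 1 M) at ωB97M-V/def2-TZVP on geometries from B3LYP-D3(BJ)/def2-SVP in the gas phase, and a barrier is counted from the minimum at the reactant end of the path. The calculation assigns this ring opening a barrier in free energy (low modes after Grimme, 1 M) above the minimum at the reactant end of the path at ωB97M-V/def2-TZVP//B3LYP-D3(BJ)/def2-SVP in the gas phase that comes to 26.9 kcal/mol. The step ends with a 0.0 kcal/mol reaction energy in free energy (low modes after Grimme, 1 M) between the minima at the two ends of the path at ωB97M-V/def2-TZVP//B3LYP-D3(BJ)/def2-SVP in the gas phase.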